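`CC(C)OC[C:9]#[CH:5].C[S:6][OH:1]`

The alkyne carbon C9 carries a methylene group, and that methylene leads on to an ether oxygen with an isopropyl group on it; the other alkyne carbon, C5, is the terminal one and bears a single hydrogen. The second molecule is methanesulfenic acid, a small one in which the sulfur S6 bears a methyl group and is joined to the oxygen O1, and O1 bears the hydrogen H1. The reaction as drawn is `CC(C)OC[C:9]#[CH:5].C[S:6][OH:1]>>CC(C)OC/[CH:9]=[CH:5]/[S@@:6](C)=[O:1]`. Three drawn bonds are at stake in this one step. H1 moves from oxygen to carbon: the O1-H1 bond breaks and the C9-H1 bond forms. At the terminal carbon, the C5-S6 bond forms. C9-C5, a triple bond in the alkyne, is a double bond in the product, and S6-O1 goes from a single to a double bond. That product is a sulfoxide: C5 now bears sulfur as well as its hydrogen, C9 now bears the former H1 beside the methylene group, O1 is the sulfoxide oxygen on S6, and the new double bond is drawn with S6 and the methylene group trans across it.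

30 reactions that we have computed ourselves make up a card (a summary in numbers, counted over reactions of one class) of this reaction's class: each is, as drawn, a syn addition of a sulfenic acid to an alkyne over five centres, giving the vinyl sulfoxide; they all pair a terminal alkyne with methanesulfenic acid or another sulfenic acid; where a reaction has more than one path, the card counts the one that forms the new stereogenic double bond in the (E) form; each holds 6 to 12 non-hydrogen atoms in all. Energies are electronic energies at ωB97M-V/def2-TZVP//B3LYP-D3(BJ)/def2-SVP in the gas phase; a barrier counts from the separated molecules. With 14.8 kcal/mol as their median, eight of ten of the card's barriers fall between 10.9 kcal/mol and 16.9 kcal/mol. With each member left out in turn, the median of the others misses its barrier by 1.7 kcal/mol on the mean and comes within two kcal/mol for 60% of them. Without this reaction in the count the card's median, its estimate, is 14.9 kcal/mol. Calculated, this reaction's barrier is 13.6 kcal/mol. Held against the range that eight in ten of the card's barriers fill, this barrier lies inside it. The estimate stands 1.3 kcal/mol too high, which is smaller than the 1.7 kcal/mol that the card errs by on the mean. At the saddle point, C9-H1 measures 1.43 Å to 1.56 Å in eight of ten of the card's reactions, 1.46 Å by the card's estimate and 1.45 Å in the calculation; C5-S6 measures 2.31 Å to 2.37 Å in eight of ten of the card's reactions, 2.34 Å by the card's estimate and 2.31 Å in the calculation; O1-H1 measures 1.10 Å to 1.17 Å in eight of ten of the card's reactions, 1.16 Å by the card's estimate and 1.16 Å in the calculation.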